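Look at the two drawn reactants with me, `C=[C:4]([N:8]=[C:2]=N)[C:1](=O)O` and `C=[C:4]([N:8]=[C:2]=N)[C:1](C)=O`. In each, C4 is a vinyl carbon that bears N8 of a carbodiimide chain and also the carbonyl carbon C1. What differs? Only the group on C1: a hydroxy group in one member, a methyl group in the other. C1 is itself a reacting atom, and the varied group is bonded directly to it.

Now set reactant and product side by side, as in `C=[C:4]([N:8]=[C:2]=N)[C:1](=O)O>>[H]/N=[C:2](/[N:8]=[C:4]=C)[C:1](=O)O`. C1-C4 breaks and C1-C2 forms, so the acyl group ends up on the carbodiimide carbon C2. The reacting atoms C1, C4, N8 and C2 make a ring of four atoms at the transition state.

What would you guess from the drawings alone? The forecaster pictured C1 as the carbon that would bear some negative charge while bound to both C4 and C2. It reasoned that the hydroxy oxygen would feed its lone pair into the carbonyl group and leave it a poorer taker of that charge. The methyl group was thought to do this only weakly, so the methyl member should have the barrier that lies below the other. The forecaster thought the hydroxy hydrogen might reach toward a nitrogen lone pair and partly offset this. It argued that the carbonyl group is common to both members, so the gap should be a narrow one.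

Before any energy, the convention: energies are given in electronic energy at B3LYP-D3/TZVP in the gas phase, unless something else is named, and a barrier is counted from the reactant as the data set optimised it on its own. The energies are the RGD1 data set's own, at B3LYP-D3/TZVP; the set assigned each saddle point to its reaction with a trained classifier and reports no path followed from any of them at a DFT level; bond orders and charges are ours, at B3LYP-D3(BJ)/def2-SVP on the data set's geometries.

Which member has which barrier? On that question, the blind forecast that the methyl member would have the lower barrier holds: the barrier in electronic energy at B3LYP-D3/TZVP in the gas phase (above the reactant as the data set optimised it on its own) for the hydroxy member, 87.4 kcal/mol, is higher than that for the methyl member, 85.2 kcal/mol. The calculation gives the difference directly: the barrier in electronic energy at B3LYP-D3/TZVP in the gas phase (above the reactant as the data set optimised it on its own) of the hydroxy member lies 2.2 kcal/mol above that of the methyl member.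

Now the two saddle points. The varied group stands on C1. Ask about the breaking bond C1-C4: the calculation finds that C1-C4 at the transition state of the methyl member, 1.93 Å, is shorter than that bond at the transition state of the hydroxy member, 1.97 Å. For the forming bond, C1-C2 at the transition state of the methyl member, 1.97 Å, and that bond at the transition state of the hydroxy member, 2.00 Å, are about the same. Within each member, C1-C2 at the transition state of the hydroxy member, 2.00 Å, and C1-C4, 1.97 Å, are about the same, while C1-C4 at the transition state of the methyl member, 1.93 Å, is shorter than C1-C2, 1.97 Å. On the position, the transition state is central in both members.

What charge sits on the reacting carbons? A word on definitions: the charges are IAO charges and the bond orders are of Wiberg's kind, in the IAO basis, at B3LYP-D3(BJ)/def2-SVP on the data set's geometries. On the migrating carbon, the charge on C1 at the transition state of the methyl member, 0.25 e, is more negative than that at the transition state of the hydroxy member, 0.36 e. Both net charges are positive, so by this measure the forecaster's guess that C1 would bear some negative charge does not hold. On the carbon that C1 departs from, the charge on C4 at the transition state of the hydroxy member, 0.23 e, is more positive than that at the transition state of the methyl member, 0.20 e, and on the one that receives it, the charge on C2 at the transition state of the hydroxy member, 0.31 e, is more positive than that at the transition state of the methyl member, 0.28 e.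

Where does the step come out in energy? The calculation finds that the reaction energy in electronic energy at B3LYP-D3/TZVP in the gas phase (between the molecules of the two sides, each as the data set optimised it on its own) for the hydroxy member, 17.6 kcal/mol, is higher than that for the methyl member, 16.0 kcal/mol.

Finally, on the size of the gap between the barriers: the blind forecast of 1.5 kcal/mol for the gap by which the methyl member would lie below the other, both barriers taken in electronic energy at B3LYP-D3/TZVP in the gas phase (above the reactant as the data set optimised it on its own), came out 0.7 kcal/mol too small, which counts as a hit.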